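`CO[C:6](OC)=[C:2]=O.C[C:5]#[CH:7]>>CO[C:6]1(OC)[C:2](=O)[C:5](C)=[CH:7]1`

`COC[C:6](COC)=[C:2]=O.C[C:5]#[CH:7]>>COC[C:6]1(COC)[C:2](=O)[C:5](C)=[CH:7]1`

Each of the two reactions drawn here, read from left to right, is a [2+2] cycloaddition of a ketene with an alkyne to a cyclobutenone.

The single change between the two structures lies on C6 of the ketene: the methoxy member carries two methoxy groups there, each bound to C6 through its oxygen, and the methoxymethyl member carries two methoxymethyl groups, each bound to C6 through a methylene carbon. The rest of the ketene is common to both members: C6 is double-bonded to C2, and C2 is double-bonded to the carbonyl oxygen. The partner in both reactions is propyne, whose triple bond joins C5, which bears a methyl group, to the terminal carbon C7, which bears a hydrogen. Two new bonds form in each reaction: C6-C7 and C2-C5. None breaks outright as drawn. The C6-C2 double bond drops to a single bond, and the C5-C7 triple bond becomes a double bond. The varied group therefore sits directly on a reacting atom, one that gains a bond to C7. Each product is a cyclobutenone, a four-membered ring of C6, C2, C5 and C7, with a ketone at C2, a ring double bond between C5 and C7, a methyl group on C5, and the two varied groups on C6.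

For either member a barrier is the height above the separated molecules; both media use one set of geometries, optimised in the gas phase; all barriers here are electronic energies from one level, B3LYP-D3(BJ)/def2-SVP; gaps of 1.0 kcal/mol or less are left uncalled. The barriers in the gas phase are 9.5 kcal/mol for the methoxy member and 25.9 kcal/mol for the methoxymethyl member, a gap of 16.4 kcal/mol with the methoxy member as the lower. In a conductor-like polarizable continuum model of toluene one finds a barrier of 9.3 kcal/mol for the methoxy member and of 25.1 kcal/mol for the methoxymethyl member; the gap is 15.8 kcal/mol, and the lower barrier is the methoxy member's. The methoxy member's barrier moves by -0.2 kcal/mol from the gas phase to the conductor-like model of toluene, the methoxymethyl member's by -0.8 kcal/mol; the gap, the methoxymethyl member's barrier less the methoxy member's, goes from +16.4 kcal/mol to +15.8 kcal/mol: a move of 0.6 kcal/mol. Over 66 counted pairs, made of 59 reactions of this class, 0.8 kcal/mol is the median size of a barrier's move and 0.3 kcal/mol that of a gap's; eight of ten gaps move by 0.8 kcal/mol or less; counted over the 57 pairs whose gap is called in the gas phase: the same order in the conductor-like model of toluene in 56, the other order in none, too close to call in 1; this pair is among those counted. Turning to a further pair of the class, the estimate of the gap in the conductor-like model of toluene is the gap in the gas phase, to within 0.8 kcal/mol in eight cases of ten; a barrier by itself moves by 0.8 kcal/mol in the median, at least twice as far as a gap (0.3 kcal/mol); these numbers are on the change of medium alone, not on how true the continuum model is. For this pair the gap's move is 0.6 kcal/mol: within the 0.8 kcal/mol that covers eight cases of ten; the pair's order holds: the methoxy member has the lower barrier in the gas phase and in the conductor-like model of toluene.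

How often such an estimate holds was counted on some computed cases of the class; for further cases it may hold less often.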